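Take the step as drawn and read the groups off it: `C[C:4](=O)[O:9]/[CH:6]=[C:7](/C(F)(F)F)[C:2](C)=[O:5]>>C[C:4](=O)[O:5]/[C:2](C)=[C:7](/C(F)(F)F)[CH:6]=[O:9]`. On the left, C4 is the carbonyl carbon of an acetyl group, and it sits on O9. O9 sits on C6, which carries one hydrogen and a double bond to C7. C7 bears the trifluoromethyl group and is also joined to C2, a ketone carbon with a methyl group and O5. What has to change? O9-C4 breaks and O5-C4 forms. C6-O9 rises to a double bond, C2-C7 rises to a double bond, O5-C2 drops to a single bond and C7-C6 drops to a single bond. On the right, C6 is an aldehyde carbon, and C2 carries the methyl group, O5 and a double bond to C7.

The step drawn here, read from left to right, is a 1,5-shift of an acyl group between the two oxygens of an enol ester of a 1,3-dicarbonyl compound.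

How high should the barrier be? The forecaster reasoned that the acetyl carbon would have to become roughly tetrahedral and partly positive. It reasoned that the developing negative charge would spread over the oxygen-carbon-carbon-carbon-oxygen unit. The trifluoromethyl group should stabilize that charge and lower the barrier somewhat, and the methyl group on C2 should slightly hinder the approach of the acetyl group to O5. And the reaction energy? The forecaster expected two effects to nearly cancel. The tetrasubstituted alkene should favour the product, but the change from methyl ketone to aldehyde should count against it. The forecaster concluded that the product should be the more stable of the two.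

Now for numbers, and one convention: unless the sentence names something else, read every energy as electronic energy at ωB97M-V/def2-TZVP on geometries from B3LYP-D3(BJ)/def2-SVP in the gas phase and every barrier as measured from the reactant at its lowest located minimum. How high is the saddle point? The calculation finds a barrier of 15.1 kcal/mol above the reactant at its lowest located minimum, in electronic energy at ωB97M-V/def2-TZVP//B3LYP-D3(BJ)/def2-SVP in the gas phase. The blind forecast of 31.0 kcal/mol for the barrier in electronic energy above the reactant at its lowest located minimum at ωB97M-V/def2-TZVP//B3LYP-D3(BJ)/def2-SVP in the gas phase proved 15.9 kcal/mol too high.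

But which number is the barrier? Turn to zero-point energy and you reach a barrier of 14.5 kcal/mol above the reactant at its lowest located minimum, in electronic energy with zero-point energy at ωB97M-V/def2-TZVP//B3LYP-D3(BJ)/def2-SVP in the gas phase. Enthalpy brings you to a barrier of 13.9 kcal/mol above the reactant at its lowest located minimum, in enthalpy at ωB97M-V/def2-TZVP//B3LYP-D3(BJ)/def2-SVP in the gas phase. Free energy then gives a barrier of 16.2 kcal/mol above the reactant at its lowest located minimum, in free energy (harmonic, 1 atm) at ωB97M-V/def2-TZVP//B3LYP-D3(BJ)/def2-SVP in the gas phase.

What about the soft vibrations? The treatment of low modes after Grimme gives each vibration an entropy between that of a harmonic oscillator and that of a free rotor, closer to the rotor the softer the vibration, while zero-point energy and enthalpy stay harmonic. With that treatment you get a barrier of 15.5 kcal/mol above the reactant at its lowest located minimum, in free energy (low modes after Grimme, 1 atm) at ωB97M-V/def2-TZVP//B3LYP-D3(BJ)/def2-SVP in the gas phase.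

Now change the standard state. The harmonic route gives a barrier of 16.2 kcal/mol above the reactant at its lowest located minimum, in free energy (harmonic, 1 M) at ωB97M-V/def2-TZVP//B3LYP-D3(BJ)/def2-SVP in the gas phase. The Grimme route gives a barrier of 15.5 kcal/mol above the reactant at its lowest located minimum, in free energy (low modes after Grimme, 1 M) at ωB97M-V/def2-TZVP//B3LYP-D3(BJ)/def2-SVP in the gas phase.

Where does the step lead? The path ends with a 1.7 kcal/mol reaction energy between the minima at the two ends of the path, in electronic energy at ωB97M-V/def2-TZVP//B3LYP-D3(BJ)/def2-SVP in the gas phase. You also find a 1.4 kcal/mol reaction energy between the minima at the two ends of the path, in electronic energy at B3LYP-D3(BJ)/def2-SVP in the gas phase. You then read a 3.5 kcal/mol reaction energy between the reactant and the product, each at its lowest located minimum, in electronic energy at ωB97M-V/def2-TZVP//B3LYP-D3(BJ)/def2-SVP in the gas phase. The blind forecast of -1.0 kcal/mol for the reaction energy in electronic energy between the reactant and the product, each at its lowest located minimum at ωB97M-V/def2-TZVP//B3LYP-D3(BJ)/def2-SVP in the gas phase proved 4.5 kcal/mol too low.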